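The forecaster had the drawing of this step in front of it, with the list of bonds that change, the level and the medium. It had no energy, no distance and no other number from the calculation.

The step as drawn is `N#CC[C@H]1C[C@H:4]2[CH:6]=[CH:8][C@@H:3]1[N:1]=[N:7]2>>N#CC[C@H]1C[CH:4]=[CH:6][CH:8]=[CH:3]1.[N:7]#[N:1]`. The step drawn here, read from left to right, is a retro-Diels-Alder loss of dinitrogen from the bridged adduct of an azine and an alkene or allene.

Take the left side of the drawing. Three bridges of two atoms each join the bridgehead carbons C3 and C4. One bridge is the azo unit, with N1 on C3, N7 on C4 and a double bond between the two nitrogens. The second bridge is the double bond between C6 and C8, with C8 on C3 and C6 on C4. The third bridge is saturated: a methylene group on C4, and on C3 a ring carbon that carries the cyanomethyl group. The right side of the drawing has a six-membered ring with two double bonds joined by one single bond, and free dinitrogen. The carbon with the cyanomethyl group takes no part in the drawn changes.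

Two bonds break, C4-N7 and N1-C3. C4-C6 rises to a double bond, C3-C8 rises to a double bond, and C8-C6 drops to a single bond. N7-N1 rises to a triple bond. With the two carbon-nitrogen bonds gone, the bicycle opens to a single ring.

From these structures the forecaster reasoned that the products would be strongly favoured. It reasoned that a very strong nitrogen-nitrogen triple bond and a conjugated diene would both be gained, and that the bicyclic framework would be relieved. With so strong a pull toward the products, the transition state should come early. The forecaster expected the framework at that point to look still like the bicyclic reactant. The forecaster judged that both carbon-nitrogen bonds would be stretched past a normal single bond there. The forecaster expected the bond nearer the substituted carbon to be slightly the longer of the two. The forecaster reasoned that azo compounds of this bicyclic type should lose dinitrogen on mild warming. It concluded that the double bond on the other bridge would help the loss of nitrogen, and that the barrier would sit below that of the saturated analogue.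

Now to the calculation, with the geometry ahead of any energy. Its saddle structure carries a single imaginary frequency of 500i cm-1. The starting bicycle has C4-N7 measuring 1.52 Å at the reactant end of the path, and the optimised saddle structure has C4-N7 measuring 1.81 Å at the transition state. The forecast of 2.13 Å for C4-N7 came out 0.32 Å too long. On the C3 side the calculation has N1-C3 measuring 1.52 Å at the reactant end of the path, and then N1-C3 measuring 1.82 Å at the transition state. The forecast of 2.17 Å for N1-C3 came out 0.35 Å too long.

Bond orders and charges come next. The bond orders are of Wiberg's kind, in the IAO basis and the charges are IAO charges, at B3LYP-D3(BJ)/def2-SVP. The two breaking bonds carry a C4-N7 bond order of 0.59 at the transition state and an N1-C3 bond order of 0.59. The carbon chain of the new diene has a C4-C6 bond order of 1.25, a C3-C8 bond order of 1.25 and a C8-C6 bond order of 1.59. The nitrogen pair has an N7-N1 bond order of 2.32. On the nitrogen side the calculation has N7 with a charge of -0.10 e at the reactant end of the path and N7 with a charge of -0.07 e at the transition state. On the carbon side it has C4 with a charge of -0.05 e at the reactant end of the path and C4 with a charge of -0.06 e at the transition state.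

C4-N7 makes up 53% of the stretching of the two breaking bonds in the imaginary mode, and N1-C3 makes up 47% of the stretching of the two breaking bonds in the imaginary mode. Along the path C4-N7 and N1-C3 change together, with a synchronicity of 1.00 at the transition state. The path has a single stage. At the transition state, N1-C3 and C4-N7 are about equally far along. As for progress along the path, the two breaking bonds have made 36% of their change in bond order on average at the transition state. The blind forecast that the transition state would be early holds: this is an early transition state.

That leaves the energy. Unless something else is named, an energy here is a free energy (low modes after Grimme, 1 M) at B3LYP-D3(BJ)/def2-TZVP on geometries from B3LYP-D3(BJ)/def2-SVP in the gas phase and a barrier is counted from the reactant at its lowest located minimum. For the whole step the calculation has a -54.7 kcal/mol reaction energy in free energy (low modes after Grimme, 1 M) between the separate, relaxed molecules of the two sides at B3LYP-D3(BJ)/def2-TZVP//B3LYP-D3(BJ)/def2-SVP in the gas phase. The climb to the saddle comes out as a 3.1 kcal/mol barrier in free energy (low modes after Grimme, 1 M) above the reactant at its lowest located minimum at B3LYP-D3(BJ)/def2-TZVP//B3LYP-D3(BJ)/def2-SVP in the gas phase. The blind forecast of 24.0 kcal/mol for the barrier in free energy (low modes after Grimme, 1 M) above the reactant at its lowest located minimum at B3LYP-D3(BJ)/def2-TZVP//B3LYP-D3(BJ)/def2-SVP in the gas phase came out 20.9 kcal/mol too high.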